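The forecaster could see the structures and the bonds that change, and it could see nothing of the calculation: no energy, no length, no charge. What, then, can a careful reader take from the drawing alone? The step as drawn runs `COC(OC)[C:5]#[N+:1][S-:9].C[C:8]#[C:7]C(F)F>>COC(OC)[c:5]1[n:1][s:9][c:7](C(F)F)[c:8]1C`. The step drawn here, read from left to right, is a 1,3-dipolar cycloaddition of a nitrile sulfide to an alkyne. Partner A is `COC([C:5]#[N+:1][S-:9])OC`, which bears N1, C5 and S9, and partner B is `C[C:8]#[C:7]C(F)F`, which bears C7 and C8. In partner A, C5 carries the dimethoxymethyl group and a triple bond to N1, and N1 is bonded to S9, with a formal positive charge on nitrogen and a formal negative charge on sulfur. In partner B, C8 carries a methyl group and C7 a difluoromethyl group. Two bonds must form, C5-C8 and S9-C7. The product as drawn has a five-membered ring.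

What could be inferred from that much? The forecaster reasoned that a nitrile sulfide should be an unstable, high-energy dipole with a small frontier-orbital gap. It expected such a dipole to react readily with an alkyne that is only modestly activated. The forecaster argued that the difluoromethyl group should lower the acceptor orbital of partner B somewhat. It judged that partner B would still lack strong activation, and that the barrier would be set by that balance. For the geometry, the forecaster reasoned that sulfur is large and soft, and that it should reach across a greater distance than the dipole carbon. It expected S9-C7 to be the longer of the two forming bonds at the transition state. The forecaster argued that a strongly exothermic step should favour an early saddle point, and that the distortion of both linear partners should work against that. It concluded that the transition state would be central.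

Each of those claims needs a number behind it, and the height of the climb comes first. Unless something else is named, an energy here is an electronic energy at ωB97M-V/def2-TZVP on geometries from B3LYP-D3(BJ)/def2-SVP in the gas phase, and a barrier is counted from the complex of the two partners. Keeping the structures of the saddle point and of the minima on both sides as B3LYP-D3(BJ)/def2-SVP gave them, the barrier in electronic energy above the complex of the two partners in the gas phase is 16.1 kcal/mol at B3LYP-D3(BJ)/def2-SVP, 18.2 kcal/mol at M06-2X/def2-TZVP, 14.2 kcal/mol at PBE0-D3(BJ)/def2-TZVP, 18.8 kcal/mol at ωB97X-D/def2-TZVP and 17.2 kcal/mol at ωB97M-V/def2-TZVP. The blind forecast of 15.0 kcal/mol for the barrier in electronic energy above the complex of the two partners at ωB97M-V/def2-TZVP//B3LYP-D3(BJ)/def2-SVP in the gas phase came out 2.2 kcal/mol too low.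

Does a continuum medium move the barrier? Going from the gas phase to the SMD (solvation model based on density) continuum model of acetonitrile at B3LYP-D3(BJ)/def2-SVP, in electronic energy, moves the barrier, counted from the complex of the two partners, by 0.8 kcal/mol, which counts as about the same. Going from the gas phase to the SMD (solvation model based on density) continuum model of toluene at B3LYP-D3(BJ)/def2-SVP, in electronic energy, moves the barrier, counted from the complex of the two partners, by 0.9 kcal/mol, which counts as about the same.

And the whole step, from one minimum to the other? The calculation assigns it a reaction energy in electronic energy between the minima at the two ends of the path at ωB97M-V/def2-TZVP//B3LYP-D3(BJ)/def2-SVP in the gas phase that comes to -80.9 kcal/mol. Is there any stop along the way? The path has a single stage.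

Now the geometry: how far apart do the reacting ends stand at the saddle point? The optimised structure has C5-C8 measuring 2.35 Å at the transition state. The forecast of 2.25 Å for C5-C8 came out 0.10 Å too short, which counts as a hit. On the sulfur side, the same structure has S9-C7 measuring 2.74 Å. The forecast of 2.55 Å for S9-C7 came out 0.19 Å too short. As a yardstick, the path closes on C5-C8 measuring 1.44 Å at the product end of the path and S9-C7 measuring 1.73 Å.

A distance alone leaves open how much bonding exists across it, so a second measure has to be asked for. By bond order is meant the Wiberg bond order in the IAO basis, by charge the IAO charge, at B3LYP-D3(BJ)/def2-SVP. The saddle point carries C5-C8 with a bond order of 0.22 at the transition state and S9-C7 with a bond order of 0.21. The two bonds drawn as triple in the partners appear as C5-N1 with a bond order of 2.22 and C8-C7 with a bond order of 2.55.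

Has charge moved between the partners by this point? Partner A has given up 0.08 e of charge at the transition state, and partner B has taken up 0.08 e of charge at the transition state. Which atom of the dipole shows the change plainly? The sulfur end has -0.10 e on S9 at the reactant end of the path, and then 0.06 e on S9 at the transition state. The carbon end has 0.09 e on C5 at the reactant end of the path, and then 0.07 e on C5 at the transition state.

One question remains, the look of the saddle point as a whole. At the transition state, C5-C8 and S9-C7 are about equally far along, and the two forming bonds have made 18% of their change in bond order on average at the transition state. The blind forecast that the transition state would be central does not hold: this is an early transition state.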